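I start with what is drawn. The reactant is `COc1cc[c:5]([O:6][CH2:1]/[CH:2]=[CH:3]/C)[cH:7][cH:10]1`. O6 sits on ring carbon C5 and carries the methylene C1. C1 is joined to C2, C2 to C3, and C3 bears a methyl group. C7 is the ring carbon next to C5, and it carries a hydrogen. A methoxy group sits across the ring from C5.

Now the product, `COC1=[CH:10][C@@H:7]([C@@H:3](C)[CH:2]=[CH2:1])[C:5](=[O:6])C=C1`. C7-C3 forms. O6-C1 breaks. C5-O6 rises to a double bond, and so does C1-C2. C2-C3 drops to a single bond. Six atoms make the ring at the saddle point: O6, C1, C2, C3, C7, C5. Its shape is a boat. C10 stands outside that ring.

What would one expect from this alone? The forecaster reasoned that the ring gives up its cyclic conjugation in exchange for a carbonyl and a new carbon-carbon bond. It reasoned that the reaction energy should therefore be close to zero and slightly uphill. The forecaster thought the methoxy group would stabilise the starting arene and do little for the dienone. For the barrier, the forecaster argued that bonding at the methyl-bearing C3 would be somewhat impeded. It expected the boat to lie above the chair.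

I need a convention before any energy: the level is ωB97M-V/def2-TZVP//B3LYP-D3(BJ)/def2-SVP in the gas phase and the energies are given in electronic energy, unless something else is named; a barrier is counted from the reactant at its lowest located minimum. For the climb to the boat saddle point the calculation finds a barrier in electronic energy above the reactant at its lowest located minimum at ωB97M-V/def2-TZVP//B3LYP-D3(BJ)/def2-SVP in the gas phase that comes to 42.0 kcal/mol. The blind forecast of 37.0 kcal/mol for the barrier in electronic energy above the reactant at its lowest located minimum at ωB97M-V/def2-TZVP//B3LYP-D3(BJ)/def2-SVP in the gas phase was 5.0 kcal/mol too low. Across the step I get a 7.9 kcal/mol reaction energy in electronic energy between the separate, relaxed molecules of the two sides at ωB97M-V/def2-TZVP//B3LYP-D3(BJ)/def2-SVP in the gas phase. On that quantity, the blind forecast of 4.0 kcal/mol for the reaction energy in electronic energy between the separate, relaxed molecules of the two sides at ωB97M-V/def2-TZVP//B3LYP-D3(BJ)/def2-SVP in the gas phase was 3.9 kcal/mol too low.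

Same saddle point, other levels. I keep the geometries fixed: with the saddle point and the minima on both sides kept as optimised at B3LYP-D3(BJ)/def2-SVP, the barrier in electronic energy above the reactant at its lowest located minimum in the gas phase comes to 34.6 kcal/mol at B3LYP-D3(BJ)/def2-SVP, 33.6 kcal/mol at B3LYP-D3(BJ)/6-31G(d), 41.3 kcal/mol at M06-2X/6-311+G(d,p), 37.2 kcal/mol at PBE0-D3(BJ)/def2-TZVP and 42.0 kcal/mol at ωB97M-V/def2-TZVP. Now each shift against the geometry's own level. The other small basis comes up here: going from B3LYP-D3(BJ)/def2-SVP to B3LYP-D3(BJ)/6-31G(d)//B3LYP-D3(BJ)/def2-SVP, in electronic energy in the gas phase, moves the barrier, counted from the reactant at its lowest located minimum, by 1.0 kcal/mol, which counts as about the same. Next functional: going from B3LYP-D3(BJ)/def2-SVP to PBE0-D3(BJ)/def2-TZVP//B3LYP-D3(BJ)/def2-SVP, in electronic energy in the gas phase, raises the barrier, counted from the reactant at its lowest located minimum, by 2.6 kcal/mol. One remains: going from B3LYP-D3(BJ)/def2-SVP to M06-2X/6-311+G(d,p)//B3LYP-D3(BJ)/def2-SVP, in electronic energy in the gas phase, raises the barrier, counted from the reactant at its lowest located minimum, by 6.8 kcal/mol.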